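The labels in `[H]/N=[C:8](\N)[CH2:9][N:1]=[C:2]=N>>[H]/N=[C:2]1\[N:1](/[C:8](N)=N/[H])[CH2:9]1` fix the bonds to be made and broken: C9-C2 and C8-N1 form, C9-C8 breaks, and N1-C2 drops to a single bond. A carbon-carbon bond forms, a carbon-nitrogen bond forms, a carbon-carbon bond breaks and a carbon-nitrogen double bond becomes a single bond: this pattern the step shares with the other members of its class, steps that start from one molecule, all from a public data set, all recomputed alike. The class takes in which changing bonds share an atom and leaves out all else in a structure; in size the members go up to 10 non-hydrogen atoms. The reactant is an open chain with an amidine at one end and a carbodiimide at the other. C8 is the amidine carbon: it carries an imino group and an amino group, and its third neighbour is the methylene carbon C9. C9 bears two hydrogens and joins C8 to N1. N1 bears no hydrogen and is doubly bonded to C2, the central carbon of the carbodiimide, and C2 is doubly bonded in turn to a terminal imino nitrogen with one hydrogen. Along the chain the reacting atoms run C8, C9, N1, C2, so each new bond links atoms two apart on that chain: C9 with C2 across N1, and C8 with N1 across C9. At the saddle point the reacting atoms form a ring of four atoms. The product has a three-membered ring of N1, C2 and C9. In it C9 is the methylene carbon, C2 carries the imino nitrogen outside the ring, and N1 carries the amidine through C8. Counted from the minimum at the reactant end of the path: electronic energies, gas phase, geometries from B3LYP-D3(BJ)/def2-SVP throughout. 97.8 kcal/mol at B3LYP/def2-SVP, 97.2 kcal/mol at B3LYP-D3(BJ)/def2-SVP: this step's barrier moves by -0.6 kcal/mol between the two. The class's own record, 101 steps computed alike: a median move of -0.6 kcal/mol, eight of ten from -1.7 kcal/mol to 0.0 kcal/mol: this step lies inside that span. Here the allowance outweighs the class's median move, -0.6 kcal/mol; take the barrier at B3LYP/def2-SVP of a next step computed alike and add the median of its class; the barrier at B3LYP-D3(BJ)/def2-SVP should lie within 1.1 kcal/mol of that: of the steps counted, eight of ten or more bear that out. With nothing added this step's barriers at B3LYP/def2-SVP and at B3LYP-D3(BJ)/def2-SVP lie 0.6 kcal/mol apart; adding the median gives 97.2 kcal/mol and leaves 0.0 kcal/mol: within the allowance. This step is itself among the 101 steps counted.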